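The question is which bonds have to be made and broken in `CC(C)(C)[C@@H:6]1[O:8][O:9][O:5][C@H:1]1C>>C[CH:1]=[O:5].CC(C)(C)/[CH:6]=[O+:8]/[O-:9]`, and what each part of the ring becomes. C6-C1 and O9-O5 break, and C6-O8 and O5-C1 each rise to a double bond. The step drawn here, read from left to right, is a cycloreversion of a primary ozonide to a carbonyl oxide and a carbonyl compound.

The reactant is a saturated five-membered ring of two carbon atoms and three oxygen atoms. Going round the ring, C6 is bonded to O8, O8 to O9, O9 to O5, O5 to C1, and C1 back to C6. The three oxygen atoms form an unbroken chain between the two carbon atoms, and the two carbon atoms are directly bonded to each other. C6 bears a tert-butyl group and one hydrogen atom, and C1 bears a methyl group and one hydrogen atom. Both ring carbons are stereocentres as drawn. The reactant carries no formal charge on any atom.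

The two bonds that break share no atom. O5-C1 lies between them on one side of the ring, and C6-O8 and the link from O8 to O9 lie between them on the other side. Every bond that changes its order already exists in the ring, and no bond forms between atoms that are unbonded in the reactant. The ring therefore divides into two fragments, one of two ring atoms and one of three.

The carbonyl compound `C[CH:1]=[O:5]` holds C1, with its methyl group and hydrogen atom, and O5 as its carbonyl oxygen. The carbonyl oxide `CC(C)(C)/[CH:6]=[O+:8]/[O-:9]` holds C6, with its tert-butyl group and hydrogen atom, and the chain of O8 and O9. In it, O8 bears a formal positive charge, and O9, now a terminal atom, bears a formal negative charge.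

B3LYP-D3(BJ)/def2-SVP for energies, geometries and harmonic frequencies alike, an ideal gas at 298.15 K and 1 atm; in this class one molecule passes through the saddle point, and barriers count from the reactant at its lowest located minimum. The Gibbs free energy of activation is the electronic barrier plus the changes in zero-point energy and thermal enthalpy, plus the entropy term, which is minus the temperature times the change in entropy. The barrier goes from 18.9 kcal/mol in electronic energy to 16.8 kcal/mol in free energy: by -2.1 kcal/mol. One molecule keeps its translation and nearly all its rotation: the entropy term alone comes to -0.2 kcal/mol. Over 32 counted reactions of the class: a median of -2.1 kcal/mol, -2.5 kcal/mol to -1.6 kcal/mol for four in five; here it lies inside that range. Taking 2.1 kcal/mol off the electronic barrier of each of these reactions gave the one in free energy to within 0.5 kcal/mol in at least four cases in five: the margin to keep. 18.9 kcal/mol less 2.1 kcal/mol leaves 16.8 kcal/mol; computed: 16.8 kcal/mol; the gap, 0.0 kcal/mol, lies inside the margin.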